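Reading the groups off the drawing, `C[C:7]#[CH:4].C[S:6][OH:1]>>C[C:7](=[CH2:4])[S@:6](C)=[O:1]`: the alkyne carbon C7 carries a methyl group, its partner C4 carries one hydrogen, S6 carries a methyl group and O1, and O1 carries H1. As drawn, from left to right, this step is a syn addition of a sulfenic acid to an alkyne over five centres, giving the vinyl sulfoxide. Two bonds form in this step and one breaks. C7-S6 forms at the methyl-bearing carbon and C4-H1 forms at the hydrogen-bearing one, while O1-H1 breaks and H1 passes from O1 to C4. C4-C7, drawn triple in the alkyne, is drawn double in the product, where C4 is a methylene end with two hydrogens. O1 is drawn as the sulfoxide oxygen, double-bonded to S6 alone. The product is drawn with one configuration at S6, which bears the methyl group, O1 and C7. Barriers are heights above the separated molecules; the barriers told here are electronic energies, all at B3LYP-D3(BJ)/def2-SVP; the geometries are those optimised in the gas phase, and a solvent model enters by single-point energies on them. From the gas phase to a conductor-like polarizable continuum model of acetonitrile this step's barrier goes from 8.0 kcal/mol to 10.7 kcal/mol: the change of medium shifts the barrier by +2.7 kcal/mol. Across the 338 steps counted in this class, the barrier shifts by a median of +3.0 kcal/mol, in eight of ten steps by +2.3 kcal/mol to +3.7 kcal/mol; this step belongs to those counted and lies within that span. When a further step of the class is taken up, to get the barrier in the conductor-like model of acetonitrile, add 3.0 kcal/mol to the one in the gas phase, the margin being 0.7 kcal/mol (so far does the span reach from its median); the margin is as wide as the shift scatters in the class and says nothing of a model's accuracy. This step's barrier by the rule is 8.0 kcal/mol plus 3.0 kcal/mol, which is 11.0 kcal/mol; the barrier computed in the conductor-like model of acetonitrile is 10.7 kcal/mol; the two lie 0.3 kcal/mol apart, inside the margin; had nothing been added, 2.7 kcal/mol would lie between the two.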